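Two bonds have to be made in `CC/[CH:7]=[N+:9](/C)[O-:5].FC(F)(F)[N:4]=[CH2:3]>>CC[C@@H:7]1[N:9](C)[O:5][N:4](C(F)(F)F)[CH2:3]1`: C7-C3 and O5-N4. C7-N9 drops to a single bond, C3-N4 drops to a single bond, and the five atoms C7, N9, O5, N4 and C3 end up in one ring. The step drawn here, read from left to right, is a 1,3-dipolar cycloaddition of a nitrone to an imine. This way round is one of two ways in which these two partners could add; calculation alone does not settle which way such partners take in an experiment.

What do the two partners bring to this step? C7 carries the ethyl group and N9 the methyl group, with a positive formal charge on N9 and a negative one on O5. In the other molecule, C3 is a methylene end and N4 bears the trifluoromethyl group. Between the two ends of the path stands the endo transition state, whose reacting atoms form a ring of five.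

How high is that saddle point, and does the question have one answer? Which kind of energy is being quoted, and from which starting point?

The height needs a convention. In what comes next, unless something else is named, barriers are counted from the separated molecules and given in electronic energy, in the gas phase, at ωB97M-V/def2-TZVP//B3LYP-D3(BJ)/def2-SVP. For the bare electronic energy, the calculation arrives at a barrier that comes to 17.0 kcal/mol above the separated molecules, in electronic energy at ωB97M-V/def2-TZVP//B3LYP-D3(BJ)/def2-SVP in the gas phase.

What happens once the vibrations enter the count? With zero-point energy included, the calculation reaches a barrier that comes to 18.4 kcal/mol above the separated molecules, in electronic energy with zero-point energy at ωB97M-V/def2-TZVP//B3LYP-D3(BJ)/def2-SVP in the gas phase. Enthalpy comes next, with a barrier that comes to 17.9 kcal/mol above the separated molecules, in enthalpy at ωB97M-V/def2-TZVP//B3LYP-D3(BJ)/def2-SVP in the gas phase.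

Where does the saddle point stand in free energy? The harmonic treatment has a barrier that comes to 31.5 kcal/mol above the separated molecules, in free energy (harmonic, 1 atm) at ωB97M-V/def2-TZVP//B3LYP-D3(BJ)/def2-SVP in the gas phase. Seen as a shift, the same change of kind looks like this at the level of the geometries: at B3LYP-D3(BJ)/def2-SVP in the gas phase, free energy (harmonic, 1 atm) in place of electronic energy raises the barrier, counted from the separated molecules, by 14.5 kcal/mol.

The soft vibrations can be handled in another way. The treatment of low modes after Grimme gives each vibration an entropy between that of a harmonic oscillator and that of a free rotor, closer to the rotor the softer the vibration, while zero-point energy and enthalpy stay harmonic. This treatment yields a barrier that comes to 32.1 kcal/mol above the separated molecules, in free energy (low modes after Grimme, 1 atm) at ωB97M-V/def2-TZVP//B3LYP-D3(BJ)/def2-SVP in the gas phase.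

One choice remains within free energy, the standard state. On the molar scale, the harmonic treatment has a barrier that comes to 29.6 kcal/mol above the separated molecules, in free energy (harmonic, 1 M) at ωB97M-V/def2-TZVP//B3LYP-D3(BJ)/def2-SVP in the gas phase. The treatment after Grimme on that scale has a barrier that comes to 30.2 kcal/mol above the separated molecules, in free energy (low modes after Grimme, 1 M) at ωB97M-V/def2-TZVP//B3LYP-D3(BJ)/def2-SVP in the gas phase.

From where is the climb counted? The calculation also places a barrier that comes to 20.2 kcal/mol above the complex of the two partners, in electronic energy at ωB97M-V/def2-TZVP//B3LYP-D3(BJ)/def2-SVP in the gas phase. In free energy the same start gives a barrier that comes to 22.8 kcal/mol above the complex of the two partners, in free energy (harmonic, 1 atm) at ωB97M-V/def2-TZVP//B3LYP-D3(BJ)/def2-SVP in the gas phase. Counted from the complex of the two partners the barrier in electronic energy at B3LYP-D3(BJ)/def2-SVP in the gas phase is 5.9 kcal/mol higher than counted from the separated molecules. One caution: in a basis of this size each partner borrows the other's basis functions once the two are close, which lowers the complex and the transition state by a few kcal/mol against the separated molecules (basis-set superposition).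

Where does the step lead? The path closes on a reaction energy of 7.3 kcal/mol between the minima at the two ends of the path, in electronic energy at B3LYP-D3(BJ)/def2-SVP in the gas phase. The step ends on a reaction energy of 2.8 kcal/mol between the minima at the two ends of the path, in electronic energy at ωB97M-V/def2-TZVP//B3LYP-D3(BJ)/def2-SVP in the gas phase.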